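Read the atom labels in this reaction for the bonds to be made and the bonds to be cut back: `O=[C:2]=[CH:8]C(F)(F)F.FC(F)(F)C=[C:1]=[O:6]>>O=[C:2]1[C@@H:8](C(F)(F)F)/[C:1](=C\C(F)(F)F)[O:6]1`. As drawn, from left to right, this step is a [2+2] cycloaddition of two ketenes to a 4-alkylidene beta-lactone (the diketene type).

Two bonds form, C8-C1 and C2-O6. C8-C2 drops to a single bond, and C1-O6 drops to a single bond. Both starting molecules are the same compound, `O=C=CC(F)(F)F`, a ketene with one hydrogen and a trifluoromethyl group on its end carbon. The labels tell the two molecules apart by the atoms that each puts into the new ring. In the left-hand molecule, `O=[C:2]=[CH:8]C(F)(F)F`, the labelled atoms are the central ketene carbon C2 and the end carbon C8, which bears the hydrogen and the trifluoromethyl group. The oxygen on C2 carries no label and stays a carbonyl oxygen on the other side of the arrow. In the right-hand molecule, `FC(F)(F)C=[C:1]=[O:6]`, the labelled atoms are the central ketene carbon C1 and its oxygen O6. The end carbon of this molecule, with its hydrogen and its trifluoromethyl group, carries no label and keeps its double bond to the central carbon. The left-hand ketene therefore reacts across its carbon-carbon double bond, and the right-hand ketene reacts across its carbon-oxygen double bond.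

What is new in the product, `O=[C:2]1[C@@H:8](C(F)(F)F)/[C:1](=C\C(F)(F)F)[O:6]1`, is a four-membered ring of C2, C8, C1 and O6. C2 bears the carbonyl oxygen and the ring oxygen O6, C8 is a stereocentre with its hydrogen and trifluoromethyl group, and C1 bears the alkylidene group outside the ring.

Counted from the separated molecules: electronic energies, gas phase, geometries from B3LYP-D3(BJ)/def2-SVP throughout. The barrier of this step: 26.7 kcal/mol at B3LYP/def2-SVP; 20.5 kcal/mol at B3LYP-D3(BJ)/def2-SVP; the move, -6.2 kcal/mol. In its class, 266 steps computed alike, the same change comes to -6.1 kcal/mol in the median and to between -7.6 kcal/mol and -4.8 kcal/mol in eight of ten: this step lies inside that span. For a next step of this class computed alike: add the class's median to the barrier at B3LYP/def2-SVP and allow for 1.5 kcal/mol: so near the sum came to the barrier at B3LYP-D3(BJ)/def2-SVP in eight of ten or more of these steps. On this step itself 26.7 kcal/mol with the median added gives 20.6 kcal/mol, 0.1 kcal/mol from the 20.5 kcal/mol at B3LYP-D3(BJ)/def2-SVP: within that allowance.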